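Which bonds have to be made and broken in the reaction `CC(C)(C)[C:2](/[CH:3]=[CH:5]\[CH:1]=[CH2:8])=[C:9]=O>>CC(C)(C)[C:2]1=[CH:3][CH:5]=[CH:1][CH2:8][C:9]1=O`, and what margin belongs on its barrier? The step drawn here, read from left to right, is a six-electron ring closure of a dienylketene to a cyclohexa-2,4-dienone. C9-C8 has to form, and it is the one new bond of the step. Nothing has to break outright: the five other bonds that change stay in place and change their order.

The reactant `[CH2:8]=[CH:1]/[CH:5]=[CH:3]\[C:2](=[C:9]=O)C(C)(C)C` is an open chain of six carbons, running C9, C2, C3, C5, C1, C8, and it holds no ring. At one end stands the ketene: C9 carries the oxygen by a double bond and is double-bonded to C2 as well. C2 bears the tert-butyl group and is joined to C3 by a single bond. C3 and C5 each carry one hydrogen and share a double bond, drawn cis, with C2 and C1 on the same side of it. C5 is joined to C1 by a single bond, and C1, with one hydrogen, is double-bonded to C8, the methylene end of the chain. C9 and C8, the two ends of the chain, are the atoms that bond.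

In the same step C9-C2 drops to a single bond, C2-C3 rises to a double bond, C3-C5 drops to a single bond, C5-C1 rises to a double bond, and C1-C8 drops to a single bond. Every hydrogen stays on its carbon, and the carbon-oxygen double bond on C9 and the tert-butyl group on C2 are drawn unchanged. The product `CC(C)(C)[C:2]1=[CH:3][CH:5]=[CH:1][CH2:8][C:9]1=O` is new in its six-membered ring of carbons, closed by C9-C8: C9 is now a ring ketone carbon, C8 a ring methylene, and the tert-butyl group stands on a ring double bond next to the ketone.

In this class one molecule passes through the saddle point; level, geometries and harmonic frequencies: B3LYP-D3(BJ)/def2-SVP; an ideal gas, 298.15 K, 1 atm; barriers count from the reactant at its lowest located minimum. From electronic to Gibbs free energy a barrier adds three changes: zero-point energy, thermal enthalpy, and entropy times minus the temperature. In electronic energy 11.6 kcal/mol, in free energy 13.2 kcal/mol: this reaction's correction comes to +1.6 kcal/mol. One molecule keeps its translation and nearly all its rotation: the entropy term alone comes to +2.5 kcal/mol. 66 reactions counted for the class: a median correction of +1.3 kcal/mol, four in five between +0.7 kcal/mol and +2.1 kcal/mol; here it lies inside that range. A margin of 0.8 kcal/mol around the electronic barrier plus 1.3 kcal/mol took in at least four in five of these reactions: keep it for a further reaction. Here: 11.6 kcal/mol plus 1.3 kcal/mol makes 12.9 kcal/mol, against 13.2 kcal/mol computed: 0.3 kcal/mol apart, inside the margin.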